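What sits on the reacting atoms? In `[O:5]=[C:6]=CBr`, C6 is the central carbon of the ketene, double-bonded to O5, and the carbon next to it carries a bromine atom and a hydrogen. In `O=[C:9]=[CH:2]C(F)(F)F`, C9 is the central carbon, and its neighbour C2 carries the trifluoromethyl group and a hydrogen. The product `O=[C:9]1[O:5]/[C:6](=C\Br)[C@@H:2]1C(F)(F)F` holds a four-membered ring of C9, O5, C6 and C2. C2-C6 is a new bond and C9-O5 is a new bond. C2-C9 drops to a single bond, and C6-O5 drops to a single bond. The carbon bearing the bromine stays outside the ring, double-bonded to C6. The step drawn here, read from left to right, is a [2+2] cycloaddition of two ketenes to a 4-alkylidene beta-lactone (the diketene type).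

A drawing settles which bonds change and says nothing of the energy, so a careful reader asks what any barrier for this step rests on. The saddle point and the minima on both sides were optimised at B3LYP-D3(BJ)/def2-SVP, and every other level is a single point on those geometries. Three questions remain open. How high is the barrier at each level? What reaction energy does each level assign? By how much does each single point differ from the geometry's own level?

What follows is electronic energy at B3LYP-D3(BJ)/def2-SVP in the gas phase wherever nothing else is named, with each barrier counted from the separated molecules. At the geometry's own level, the calculation finds a barrier in electronic energy above the separated molecules at B3LYP-D3(BJ)/def2-SVP in the gas phase that comes to 20.1 kcal/mol. What does a single point at B3LYP/def2-SVP return for the same saddle point? It yields a barrier in electronic energy above the separated molecules at B3LYP/def2-SVP//B3LYP-D3(BJ)/def2-SVP in the gas phase that comes to 25.4 kcal/mol. And a single point at M06-2X/6-31G(d)? That one brings a barrier in electronic energy above the separated molecules at M06-2X/6-31G(d)//B3LYP-D3(BJ)/def2-SVP in the gas phase that comes to 19.6 kcal/mol.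

Now the reaction energies: what separates the two sides once each has relaxed? The geometry's own level assigns the step a -30.8 kcal/mol reaction energy in electronic energy between the separate, relaxed molecules of the two sides at B3LYP-D3(BJ)/def2-SVP in the gas phase. The first single point assigns it a -26.5 kcal/mol reaction energy in electronic energy between the separate, relaxed molecules of the two sides at B3LYP/def2-SVP//B3LYP-D3(BJ)/def2-SVP in the gas phase. The second single point assigns it a -36.2 kcal/mol reaction energy in electronic energy between the separate, relaxed molecules of the two sides at M06-2X/6-31G(d)//B3LYP-D3(BJ)/def2-SVP in the gas phase.

That leaves the size of each shift, taken in the same order of levels. For the first single point, in electronic energy in the gas phase, the change from B3LYP-D3(BJ)/def2-SVP to B3LYP/def2-SVP//B3LYP-D3(BJ)/def2-SVP raises the barrier, counted from the separated molecules, by 5.3 kcal/mol. For the second single point, in electronic energy in the gas phase, the change from B3LYP-D3(BJ)/def2-SVP to M06-2X/6-31G(d)//B3LYP-D3(BJ)/def2-SVP moves the barrier, counted from the separated molecules, by 0.5 kcal/mol, which counts as about the same.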